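The structures as drawn place the groups on the reacting atoms. In the azide `Fc1cccc([N:4]=[N+:9]=[N-:1])c1`, N4 carries a phenyl ring with a fluorine atom meta to the azide, N9 is the central nitrogen, and N1 is the terminal nitrogen, which bears no substituent. In the alkene `COC(=O)[CH:5]=[CH2:2]`, C5 carries the methyl ester group and one hydrogen, while C2 is the methylene end. The step as drawn is `Fc1cccc([N:4]=[N+:9]=[N-:1])c1.COC(=O)[CH:5]=[CH2:2]>>COC(=O)[C@H:5]1[N:1]=[N:9][N:4](c2cccc(F)c2)[CH2:2]1`. As drawn, from left to right, this step is a 1,3-dipolar cycloaddition of an azide to an alkene.

The drawn product holds a ring of five atoms: C5, N1, N9, N4 and C2. Two bonds form, N4-C2 and N1-C5. The aryl ring stays on N4 and the ester group stays on C5, and C2 stands in the ring between these two atoms. C2-C5 drops to a single bond, and N4-N9 drops to a single bond as well. N1-N9 is drawn double on both sides of the arrow. What the drawing leaves open is the energy along the path and the place of the transition state on it.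

For what follows, unless something else is named, an energy here is an electronic energy at B3LYP-D3(BJ)/def2-SVP in the gas phase and a barrier is counted from the complex of the two partners. Bond orders are Wiberg bond orders in the IAO basis. The atoms to look at are the two pairs that become bonded, N4 with C2 and N1 with C5: at 3% of the stretch of the path in which the bonds change, the electronic energy at B3LYP-D3(BJ)/def2-SVP in the gas phase is 9.6 kcal/mol above the complex of the two partners, with N4-C2 at 2.49 Å (bond order 0.07), N1-C5 at 2.74 Å (0.04).

Where on this stretch does the transition state lie? The transition state is reached at 47% of the stretch of the path in which the bonds change. How high is the barrier there? The calculation finds an 18.4 kcal/mol barrier at B3LYP-D3(BJ)/def2-SVP in the gas phase, in electronic energy, above the complex of the two partners. Beside it stands a 21.9 kcal/mol barrier at ωB97M-V/def2-TZVP//B3LYP-D3(BJ)/def2-SVP in the gas phase, in electronic energy, above the complex of the two partners. Is this transition state early or late? Early or late is judged here by the bond orders: on average the two forming bonds have come 36% of their way at the transition state (early under 40%, late over 60%), which makes it early; the place on the way, in per cent of the stretch, is a second measure. The path has a single stage.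

In the optimised structure of the transition state, the reacting atoms form a ring of five atoms. The carbonyl group on C5 is s-cis, with its oxygen on the same side of its bond to C5 as the double bond C2-C5.

Back to N4-C2 and N1-C5: at 73% of the stretch of the path in which the bonds change, the electronic energy at B3LYP-D3(BJ)/def2-SVP in the gas phase is 8.9 kcal/mol above the complex of the two partners, with N4-C2 at 1.76 Å (bond order 0.73), N1-C5 at 1.93 Å (0.65).

From the point at 73% of that stretch the energy has 27.4 kcal/mol yet to fall to the minimum at the product end of the path. The whole step has a -18.5 kcal/mol reaction energy at B3LYP-D3(BJ)/def2-SVP in the gas phase, in electronic energy, between the minima at the two ends of the path.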